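What could the forecaster see? It had the structures on each side of the arrow, the bonds that change, the level and the medium. What could it not see? Any number of the calculation. You get the same view: `c1nc2/c([nH]c[n:5]c2[nH]1)=N\OCc1ccccc1.[CH3:7][Br:6]>>c12[nH]cnc1/c(=N\OCc1ccccc1)[nH]c[n+:5]2[CH3:7].[Br-:6]`

Read it off the drawing. On the left stand two neutral molecules, the substrate and the bromomethane. On the right stand a cation carrying a methyl group on N5 and a bromide ion. N5-C7 forms and C7-Br6 breaks. The change drawn is a halide displacement at carbon by the ring nitrogen of a pyridine-type heteroarene.

What would someone with only this view say about the barrier? The forecaster reasoned that two neutral molecules would become an ion pair, with nothing around them to soften the separation of charge. It expected the transition state to pay for that separation. Only the attraction within the nascent pair and the polarizability of the large substrate should offset the cost. The forecaster argued that the imino form of the ring should push electron density into the ring and make N5 a better nucleophile than pyridine. It judged bromide a good leaving group, but it reasoned that the cost of separating charge would weigh against that.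

And the lengths? The forecaster expected C7-Br6 to be clearly stretched at the transition state, since the overall process should be strongly uphill toward separated ions. The forecaster pictured N5-C7 as a forming bond that would be clearly longer than in the product.

Now the calculation. Both energies and geometries rest on OrbMol v2 (a neural network potential). The measure is gas-phase electronic energy, from the isolated molecules, if nothing else is said.

What is the barrier? The calculation arrives at a barrier that comes to 33.4 kcal/mol. The blind guess of 20.0 kcal/mol for the barrier proved 13.4 kcal/mol too low. The barrier is that of a single starting conformer.

What does the transition state look like? The charges and the Wiberg bond orders were taken from GFN2-xTB. How is charge shared out between the partners? The substrate has given up charge at the transition state, and the bromomethane has taken up charge at the transition state.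

Take N5-C7 next. In the product you find N5-C7 of length 1.47 Å in the path's last minimum. The saddle point has a bond order of 0.38 for N5-C7 at the saddle point, and its geometry shows an N5-C7 separation of 1.90 Å in the transition structure. The guess of 2.02 Å for N5-C7 ended up 0.12 Å too long.

Now C7-Br6, the bond that breaks. In the reactant you see C7-Br6 at 1.94 Å at the start of the path. The saddle point carries a bond order of 0.56 for C7-Br6 at the transition state, and the same structure shows C7-Br6 measuring 2.49 Å in the transition state. The guess of 2.45 Å for C7-Br6 proved 0.04 Å too short. The potential was fitted to ωB97M-V in def2-TZVPD.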